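The groups on and next to the reacting atoms can be read directly from the drawing: `[F:1][C:8][F:9].CC(C)(Cl)[C:5]#[CH:6]>>CC(C)(Cl)[C:5]1=[CH:6][C:8]1([F:1])[F:9]`. As drawn, from left to right, this step is an addition of a singlet carbene to an alkyne (a cyclopropene forms). The carbene `[F:1][C:8][F:9]` is a single carbon, C8, bearing two fluorine atoms, F1 and F9. The alkyne `[CH:6]#[C:5]C(C)(C)Cl` is terminal: C6 carries one hydrogen, and C5 is joined to a tertiary carbon bearing two methyl groups and a chlorine atom. The chlorine stands on the carbon next to C5 and on no reacting atom. Two new bonds reach C8, C8-C6 and C8-C5, and C6-C5, a triple bond in the alkyne, is a double bond in the product. New in `CC(C)(Cl)[C:5]1=[CH:6][C:8]1([F:1])[F:9]` is a three-membered ring of C5, C6 and C8: C8 now bears two ring bonds and two fluorines, C6 a ring double bond and its hydrogen, and C5 a ring double bond and the chlorine-bearing carbon. On geometries from B3LYP-D3(BJ)/def2-SVP throughout: electronic energies in the gas phase, with barriers from the separated molecules. At M06-2X/def2-TZVP this step's barrier is 10.1 kcal/mol, at ωB97M-V/def2-TZVP 12.0 kcal/mol: a move by +1.9 kcal/mol. The moves of 112 steps computed alike in its class have the median +1.6 kcal/mol; the middle eight tenths reach from +1.0 kcal/mol to +1.9 kcal/mol: this step lies at the upper edge of that span. The ωB97M-V/def2-TZVP barrier of a next step computed alike is estimated from its M06-2X/def2-TZVP barrier by adding the class's median, and 0.6 kcal/mol is the allowance: no fewer than eight of ten counted steps lay within the allowance. Left as it stands, this step's 10.1 kcal/mol at M06-2X/def2-TZVP lies 1.9 kcal/mol from its barrier at ωB97M-V/def2-TZVP; the sum comes to 11.7 kcal/mol with the median, 0.3 kcal/mol away: within the allowance. This step is one of the 112 steps counted.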